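`C[SiH:8](C)[C:2](c1ccncc1)=[O:7]>>C[SiH:8](C)[O:7][C:2]c1ccncc1`

`C[SiH:8](C)[C:2](C1CC1)=[O:7]>>C[SiH:8](C)[O:7][C:2]C1CC1`

Taken from left to right as drawn, the one reaction is a 1,2-shift of silicon from carbon to oxygen in an acylsilane and so is the other.

Both reactions share the same three reacting atoms: the carbonyl carbon C2, its oxygen O7 and the silicon Si8, which carries two methyl groups and a hydrogen. On the left-hand side of the 4-pyridyl member stands an acylsilane in which C2 is double-bonded to O7 and singly bonded to Si8 and to a 4-pyridyl group. On the left-hand side of the cyclopropyl member stands the matching acylsilane, with a cyclopropyl group on C2. On the right-hand side of each member, the chain runs from silicon through oxygen to carbon, and C2 has just two bonds, one to O7 and one to its group. The Si8-O7 bond is new on the right-hand side. The Si8-C2 bond is gone, and C2-O7 drops to a single bond. The one group changed from one member to the other is the ring on C2: a six-membered ring with one nitrogen, opposite the point of attachment, in the 4-pyridyl member, and a three-membered carbon ring in the cyclopropyl member. On both sides of each reaction this ring is bonded directly to C2, an atom whose bonds change.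

Only the kind of energy changes; level and medium stay B3LYP-D3(BJ)/def2-SVP and the gas phase; right-hand side less left-hand side, taken between the reactant and the product, each at its lowest located minimum: that is either member's reaction energy; the same structures, optimised at B3LYP-D3(BJ)/def2-SVP, are used for both kinds of energy, and the harmonic frequencies come from that level; two reaction energies within 1.0 kcal/mol of each other are too close to call; otherwise the more negative one is named as the lower; the conditions behind a free energy are an ideal gas at 1 atm for each molecule, and 298.15 K.

The 4-pyridyl member's reaction energy in electronic energy amounts to 31.2 kcal/mol, the cyclopropyl member's to 29.2 kcal/mol: a difference of 2.0 kcal/mol, and the cyclopropyl member lies lower.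

For the reaction energy in free energy the calculation returns 30.2 kcal/mol for the 4-pyridyl member and 29.1 kcal/mol for the cyclopropyl member; the cyclopropyl member's reaction energy is the lower of the two, by 1.1 kcal/mol.

The cyclopropyl member's reaction energy less the 4-pyridyl member's equals the energy of an exchange on paper, in which the cyclopropyl member's reaction runs forwards and the 4-pyridyl member's backwards.

From electronic energy to free energy, -1.0 kcal/mol is the shift of the 4-pyridyl member's reaction energy and -0.1 kcal/mol that of the cyclopropyl member's; the difference reads -2.0 kcal/mol in electronic energy and -1.1 kcal/mol in free energy and so changes by 0.9 kcal/mol.

In this class, where 98 pairs of 80 reactions are counted, this change of the kind of energy shifts a reaction energy by 0.8 kcal/mol and the difference within a pair by 0.4 kcal/mol, median sizes; in eight pairs out of ten the difference changes by at most 0.6 kcal/mol; a lower member is named in electronic energy in 47 pairs; in free energy that member stays lower in 41, gives way in none, and the call is too close in 6; that count includes this pair.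

If a further pair from the class is to be judged, the difference in electronic energy is kept as the estimate in free energy, with 0.6 kcal/mol either way covering eight cases out of ten; in 41 of the 47 ranked pairs the lower member stays the same; single reaction energies are shifted at least twice as much, 0.8 kcal/mol against 0.4 kcal/mol in the median; the 0.6 kcal/mol reflects how the differences scatter, not how accurate the harmonic treatment is.

Held against that rule, this pair's difference changes by 0.9 kcal/mol, outside the rule's 0.6 kcal/mol; the cyclopropyl member stays the lower member, in electronic energy and in free energy.

How often such an estimate holds was counted on some computed cases of the class; for further cases it may hold less often.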